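Start with the bonds that have to be made and broken, and name them by their atom labels as you read this reaction: `O=[C:2]=[CH:7]Cl.COC(=O)[CH:4]=[O:8]>>COC(=O)[C@H:4]1[C@@H:7](Cl)[C:2](=O)[O:8]1`.

The step drawn here, read from left to right, is a [2+2] cycloaddition of a ketene with a carbonyl compound to a beta-lactone.

What do you have on the left? Two molecules. The ketene is chloroketene. Its central carbon is C2, which has a double bond to an unlabelled oxygen and a double bond to C7, and C7 carries one chlorine and one hydrogen. The carbonyl compound is methyl glyoxylate. Its reacting carbon is C4, which has a double bond to O8 and carries one hydrogen and a methyl ester group, joined to C4 through the ester's carbonyl carbon.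

Which bonds are made? Two bonds form, and each of them joins one molecule to the other. C7-C4 forms between the chlorine-bearing carbon of the ketene and the carbonyl carbon of the partner. C2-O8 forms between the central carbon of the ketene and the carbonyl oxygen of the partner.

And which bonds are broken? Look at every pair of atoms bonded on the left, and you will find each pair still bonded on the right. Two bonds change their order instead: C7-C2 drops to a single bond, and C4-O8 drops to a single bond.

What stays untouched at the reacting atoms? The chlorine and the hydrogen on C7, the hydrogen and the ester group on C4, and the unlabelled oxygen on C2, still doubly bonded.

What is new on the right? A ring of four atoms: C2, C7, C4 and O8. C2 now bears O8 beside its carbonyl oxygen. C4 and C7 now each bear four different groups, and the drawing gives each of them a definite configuration.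

B3LYP-D3(BJ)/def2-SVP for energies, geometries and harmonic frequencies alike, ideal gases at 298.15 K and 1 atm each; in this class two molecules meet at the saddle point, and barriers count from the separated molecules. A Gibbs free energy of activation adds to the electronic barrier the changes in zero-point energy, thermal enthalpy and, times minus the temperature, entropy. This reaction's barrier: 11.2 kcal/mol in electronic energy, 25.0 kcal/mol in free energy; the correction is +13.8 kcal/mol. By itself the entropy term is +13.1 kcal/mol: two molecules that moved freely are one unit at the saddle point, and that motion is now vibration. Over 380 counted reactions of the class: a median of +14.2 kcal/mol, +13.6 kcal/mol to +15.1 kcal/mol for four in five; here it lies inside that range. Adding 14.2 kcal/mol to the electronic barrier of each of these reactions gave the one in free energy to within 0.9 kcal/mol in at least four cases in five: the margin to keep. Here: 25.4 kcal/mol by the sum, 25.0 kcal/mol by the calculation: 0.4 kcal/mol apart, inside the margin.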